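In `CO[C:7](=[O:9])[CH-:5][N+:1]#[C:6]c1cccc(Cl)c1>>CO[c:7]1[o:9][c:6](-c2cccc(Cl)c2)[n:1][cH:5]1`, a methyl ester group stands on C5 through its carbonyl carbon C7, and a meta-chlorophenyl ring stands on C6. The step drawn here, read from left to right, is a ring closure of a C-acyl nitrile ylide to an oxazole.

The reactant, `CO[C:7](=[O:9])[CH-:5][N+:1]#[C:6]c1cccc(Cl)c1`, is an open chain that carries two formal charges on neighbouring atoms: the negative charge lies on C5, which bears a single hydrogen, and the positive charge lies on N1. A triple bond joins N1 to C6, the carbon that holds the aryl ring. C7 bears a methoxy group, and its double bond runs to the carbonyl oxygen O9. The product, `COc1cnc(-c2cccc(Cl)c2)o1`, is a neutral molecule with no formal charge on any atom. Its oxazole is a five-membered ring of three carbons, one nitrogen and one oxygen.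

The new bond is C6-O9, which links the carbonyl oxygen to the aryl-bearing carbon and closes the ring. No drawn connection between atoms is gone on the product side; what differs is the bond multiplicity. With the ring written in alternating single and double bonds, C7-O9 drops to a single bond and C5-C7 rises to a double bond. C6-N1, triple in the reactant, is drawn double in the product.

The level is B3LYP-D3(BJ)/def2-SVP in the gas phase, for geometries and harmonic frequencies too; a reaction energy here is the product side's energy less the reactant side's, taken between the reactant and the product, each at its lowest located minimum; throughout this class one molecule becomes another; free energies are for ideal gases at 298.15 K, each species at 1 atm; the entropy term of a correction is minus that temperature times the change of entropy, so a loss of entropy gives it a plus sign. In electronic energy the reaction energy is -24.5 kcal/mol, in free energy -20.1 kcal/mol: this step's correction comes to +4.4 kcal/mol. Zero-point energy and thermal enthalpy give +1.2 kcal/mol of the correction, the entropy term +3.2 kcal/mol. Taking every class together, over 17,607 computed steps in which one molecule becomes another, none larger than 26 non-hydrogen atoms, the median correction is +0.1 kcal/mol, four in five from -1.6 kcal/mol to +3.1 kcal/mol; a step of an unknown class can go by the rule by the count of molecules: its electronic reaction energy alone, with a margin of 3.0 kcal/mol. Among 54 counted steps of this class the median correction is +4.0 kcal/mol; +2.9 kcal/mol to +4.7 kcal/mol holds four in five; this step lies inside that range. The reaction energy in free energy of a further step of this class is estimated as its electronic reaction energy plus 4.0 kcal/mol, the margin being 1.1 kcal/mol, and at least four in five of the counted corrections lie that near the median; what the margin covers is the correction's spread, not the error of a reaction energy. Worked on this step, the rule by the count of molecules keeps -24.5 kcal/mol; the calculation has -20.1 kcal/mol; the two lie 4.4 kcal/mol apart, outside the count's margin of 3.0 kcal/mol. With the class known, -24.5 kcal/mol plus 4.0 kcal/mol comes to -20.5 kcal/mol, which leaves 0.4 kcal/mol to the computed -20.1 kcal/mol, inside the class's margin of 1.1 kcal/mol; on this step the class's rule is the closer of the two. On the same geometries the more reliable ωB97M-V/def2-TZVP gives this step an electronic reaction energy of -31.7 kcal/mol.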